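A: Read the left side of `C[C@@:6]1(CC#N)[CH2:2][O:3][C:8]1=O>>C[C:6](CC#N)=[C:8]=O.[CH2:2]=[O:3]`: C6 is a quaternary carbon that bears a methyl group and a cyanomethyl group, and its other two bonds go to the methylene C2 and the carbonyl carbon C8.

B: And the remaining ring atom?

A: That is O3, joined to C2 on one side and to C8 on the other. C8 carries the carbonyl oxygen, which puts the ester group inside the ring. The atoms C6, C2, O3 and C8 close a ring of four.

B: Where does the cyano group stand in all this?

A: On the methylene of the cyanomethyl group, one carbon away from C6. It is drawn the same way on both sides of the arrow, and so is the methyl group.

B: What has to change to get from left to right?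

A: The right side holds two molecules. One is `C[C:6](=[C:8]=O)CC#N`, which keeps C6 and C8, with the methyl and cyanomethyl groups still on C6 and the carbonyl oxygen still on C8. The other is `[CH2:2]=[O:3]`, where C2 is the methylene end and O3 the oxygen. So C6-C2 breaks and O3-C8 breaks.

B: And the two ring bonds that remain?

A: C6-C8 rises to a double bond, and C2-O3 rises to a double bond. Every one of the four ring bonds changes, and the ring is gone on the right. C6 is a stereocentre on the left and carries no stereo mark on the right.

B: How high is the barrier to this cleavage?

A: Each number in a solvent rests on single points at the gas-phase geometries, in electronic energy at B3LYP-D3(BJ)/def2-SVP, and is set against the gas phase; the barrier is counted from the minimum at the reactant end of the path; up to 0.5 kcal/mol counts as about the same. The calculation gives the ring cleavage a barrier of 61.0 kcal/mol in the gas phase.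

B: For acetonitrile, the conductor-like model raises the barrier by 1.6 kcal/mol; SMD raises it by 2.4 kcal/mol.

A: For toluene, the conductor-like model raises the barrier by 0.9 kcal/mol; SMD raises it by 1.4 kcal/mol.

B: Of the two solvents in the conductor-like model, acetonitrile gives the higher barrier, by 0.7 kcal/mol.

A: The charges are IAO charges.

B: The labelled atoms are C6, C2, O3 and C8, the ring atoms of the reactant as drawn, and at them C6-C2 and O3-C8 break and C6-C8 and C2-O3 each rise to a double bond.

A: At the transition state the labelled atoms bear 0.17 e more charge, signs aside, than at the reactant end of the path. Take 100 steps computed alike whose labelled atoms bear over 0.10 e more charge, signs aside, at the transition state: acetonitrile in the conductor-like model lowers the barrier in 64 of them, leaves it about the same in 20 and raises it in 16; this step is among the 16 with the higher barrier; in SMD acetonitrile raises this step's barrier.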